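Student: One saddle point, and I keep meeting several numbers for its barrier: what does "the barrier" of this step actually mean?

Tutor: Let us begin with the drawing, `CCC(=O)[N-:6][N+:1](C)=[CH2:3].c1coc([C:9]#[CH:8])c1>>CCC(=O)[N:6]1[N:1](C)[CH2:3][C:9](c2ccco2)=[CH:8]1`. On the left, N6 carries the formal negative charge and sits next to a carbonyl group with an ethyl chain. N1 carries the formal positive charge and a methyl group, and its double bond leads to C3, a methylene end. In the alkyne, C9 bears the furan ring and C8 bears a single hydrogen. On the right, C3-C9 and N6-C8 are new bonds, C3-N1 drops to a single bond, and C8-C9 drops from a triple to a double bond. The product holds a new five-membered ring.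

The step drawn here, read from left to right, is a 1,3-dipolar cycloaddition of an azomethine imine to an alkyne.

Now your question splits into several smaller ones. How high do these two molecules have to climb to reach the saddle point? What becomes of that height when the same structures have their energies evaluated by another method? What becomes of it when a continuum surrounds the molecules? And where does the path end?

A height needs a convention. For this step, unless the sentence names something else, read every energy as electronic energy at ωB97M-V/def2-TZVP on geometries from B3LYP-D3(BJ)/def2-SVP in the gas phase and every barrier as measured from the separated molecules. Read that way, the step has a 7.9 kcal/mol barrier in electronic energy above the separated molecules at ωB97M-V/def2-TZVP//B3LYP-D3(BJ)/def2-SVP in the gas phase.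

Next, keep the structures and change the method. The molecules hold still here: the saddle point and both minima stay where they are, and the evaluation of their energies is what changes. Side by side, the barrier in electronic energy above the separated molecules in the gas phase, always with the saddle point and the minima on both sides as optimised at B3LYP-D3(BJ)/def2-SVP, comes to 4.1 kcal/mol at B3LYP-D3(BJ)/def2-SVP, 12.0 kcal/mol at B3LYP/6-31G(d), 7.6 kcal/mol at B3LYP-D3(BJ)/def2-TZVP, 9.0 kcal/mol at M06-2X/def2-TZVP and 7.9 kcal/mol at ωB97M-V/def2-TZVP.

Now take the shifts one at a time, each from the number belonging to the geometries themselves. Start with this comparison: in electronic energy in the gas phase, the change from B3LYP-D3(BJ)/def2-SVP to B3LYP/6-31G(d)//B3LYP-D3(BJ)/def2-SVP raises the barrier, counted from the separated molecules, by 7.9 kcal/mol. From that same starting number, in electronic energy in the gas phase, the change from B3LYP-D3(BJ)/def2-SVP to B3LYP-D3(BJ)/def2-TZVP//B3LYP-D3(BJ)/def2-SVP raises the barrier, counted from the separated molecules, by 3.5 kcal/mol. The third comparison has the same start: in electronic energy in the gas phase, the change from B3LYP-D3(BJ)/def2-SVP to M06-2X/def2-TZVP//B3LYP-D3(BJ)/def2-SVP raises the barrier, counted from the separated molecules, by 4.9 kcal/mol.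

Solvent comes last, with two continuum models for each of two solvents. For acetonitrile, going from the gas phase to a conductor-like polarizable continuum model of acetonitrile at B3LYP-D3(BJ)/def2-SVP, in electronic energy, raises the barrier, counted from the separated molecules, by 2.8 kcal/mol, and going from the gas phase to the SMD (solvation model based on density) continuum model of acetonitrile at B3LYP-D3(BJ)/def2-SVP, in electronic energy, raises the barrier, counted from the separated molecules, by 2.2 kcal/mol. For toluene, going from the gas phase to a conductor-like polarizable continuum model of toluene at B3LYP-D3(BJ)/def2-SVP, in electronic energy, raises the barrier, counted from the separated molecules, by 1.5 kcal/mol, and going from the gas phase to the SMD (solvation model based on density) continuum model of toluene at B3LYP-D3(BJ)/def2-SVP, in electronic energy, raises the barrier, counted from the separated molecules, by 1.1 kcal/mol.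

That leaves the far end of the path, the ring as drawn on the right. The step has a reaction energy of -56.9 kcal/mol in electronic energy between the minima at the two ends of the path at B3LYP-D3(BJ)/def2-SVP in the gas phase. It also has a reaction energy of -56.9 kcal/mol in electronic energy between the minima at the two ends of the path at ωB97M-V/def2-TZVP//B3LYP-D3(BJ)/def2-SVP in the gas phase.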